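A: Only one atom differs. The trimethylsiloxy member carries silicon where the tert-butoxy member carries a quaternary carbon, and in both that atom holds three methyl groups and an oxygen. The reaction of the trimethylsiloxy member is drawn as `C[Si](C)(C)OC[C@:3]1(F)[N:8]=[N:6]1>>C[Si](C)(C)OC[C:3]F.[N:8]#[N:6]`, and the tert-butoxy member starts from `CC(C)(C)OCC1(F)N=N1`.

B: Which bonds change, and where does that atom stand relative to them?

A: Both molecules hold a three-membered ring of one carbon and two nitrogens. C3 bears the fluorine, C3-N8 breaks and C3-N6 breaks. The two nitrogens leave as `N#N`, and C3 stays with its fluorine and its methylene neighbour. The exchanged atom is bonded to the oxygen, the oxygen to that methylene carbon, and the methylene carbon to C3. That places the exchanged atom on no reacting atom and next to none.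

B: Then three questions are open. Does an exchange at that distance reach the barrier at all? Does it touch the two carbon-nitrogen bonds at the saddle point? Does it touch the energy of the finished step?

A: Start with the barrier. Energies are given in electronic energy at ωB97M-V/def2-TZVP//B3LYP-D3(BJ)/def2-SVP in the gas phase, unless something else is named, and a barrier is counted from the reactant at its lowest located minimum. For this pair, from the tert-butoxy member to the trimethylsiloxy member the barrier in electronic energy above the reactant at its lowest located minimum at ωB97M-V/def2-TZVP//B3LYP-D3(BJ)/def2-SVP in the gas phase goes down by 2.7 kcal/mol, from 37.3 kcal/mol to 34.6 kcal/mol.

B: Now the saddle points, one member at a time. How long are the two breaking bonds with silicon in the group?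

A: In the optimised structure, C3-N6 at the transition state of the trimethylsiloxy member, 2.01 Å, is longer than C3-N8, 1.73 Å.

B: And the same two bonds with carbon in its place?

A: Here C3-N8 at the transition state of the tert-butoxy member, 1.72 Å, is shorter than C3-N6, 2.01 Å. For the next step, the bond orders are of Wiberg's kind, in the IAO basis, at B3LYP-D3(BJ)/def2-SVP.

B: Then set the two members side by side, distances and progress of each bond.

A: Side by side, the two members are about the same in the C3-N8 distance, the C3-N6 distance, the share of its change in bond order that C3-N8 has made and the share of its change in bond order that C3-N6 has made, all at the transition state.

B: Where on the path does each saddle point stand?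

A: From the calculation, the transition state is early in both members.

B: And the end of the step, with the nitrogen molecule gone?

A: For the finished step, the reaction energy in electronic energy between the separate, relaxed molecules of the two sides at ωB97M-V/def2-TZVP//B3LYP-D3(BJ)/def2-SVP in the gas phase for the tert-butoxy member, 6.9 kcal/mol, and that for the trimethylsiloxy member, 6.5 kcal/mol, are about the same.

B: One last look: what do the barriers come to at the level of the geometries?

A: Computed that way, the barrier in electronic energy above the reactant at its lowest located minimum at B3LYP-D3(BJ)/def2-SVP in the gas phase for the tert-butoxy member, 36.8 kcal/mol, is higher than that for the trimethylsiloxy member, 34.2 kcal/mol.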